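Groups at the reacting atoms, straight from the drawing: `C[C:1]#[N+:2][O-:4].FC(F)(F)Oc1cccc([CH:5]=[O:3])c1>>C[C:1]1=[N:2][O:4][C@H:5](c2cccc(OC(F)(F)F)c2)[O:3]1`. C1 carries a methyl group and is triple-bonded to N2, and N2 bears O4, with a positive formal charge on N2 and a negative one on O4. C5 is the carbonyl carbon of an aldehyde: it carries one hydrogen and the aryl ring, and it is double-bonded to O3. The trifluoromethoxy group sits on that ring, meta to C5.

Partner A is `C[C:1]#[N+:2][O-:4]`, which bears C1, N2 and O4, and partner B is `[O:3]=[CH:5]c1cccc(OC(F)(F)F)c1`, which bears O3 and C5. As drawn, from left to right, this step is a 1,3-dipolar cycloaddition of a nitrile oxide to a carbonyl group.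

Now the bookkeeping. Two bonds form: C1-O3 joins the carbon of the triple bond to the carbonyl oxygen, and O4-C5 joins the negatively charged oxygen to the carbonyl carbon. That closes a ring of five atoms: C1, N2, O4, C5 and O3. No bond is lost outright. O3-C5 drops to a single bond, C1-N2 goes from triple to double as drawn, and the formal charges on N2 and O4 are gone in the product. C5 ends up as a stereocentre bearing hydrogen, the aryl ring, O3 and O4.

Open questions at this stage: which of the two new bonds has come further at the saddle point, or have they come equally far? Where does the saddle point lie between the two ends? Which partner gives electrons to the other? How high is the barrier, and where does the step end?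

The charges are IAO charges and the bond orders are of Wiberg's kind, in the IAO basis, at B3LYP-D3(BJ)/def2-SVP. The optimised saddle point has 1.93 Å for C1-O3 and 2.11 Å for O4-C5 at the transition state. In the closed ring there is a C1-O3 distance of 1.36 Å at the product end of the path, next to an O4-C5 distance of 1.42 Å. Bond orders at the saddle point show C1-O3 with a bond order of 0.34 at the transition state and O4-C5 with a bond order of 0.31. C1-O3 stands at 32% of its change in bond order, and O4-C5 stands at 31% of its change in bond order. C1-O3 and O4-C5 are about equally far along at the transition state. The bonds already present in the partners show C1-N2 with a bond order of 2.12 at the transition state, O3-C5 with a bond order of 1.51 and N2-O4 with a bond order of 1.30.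

On position along the path, this is an early transition state, and the path has a single stage.

Next, the direction of electron flow. For the frontier orbitals, the gap from the HOMO of partner B to the LUMO of partner A at B3LYP-D3(BJ)/def2-SVP, 8.1 eV, is larger than the gap from the HOMO of partner A to the LUMO of partner B at B3LYP-D3(BJ)/def2-SVP, 4.6 eV. On the charge side, partner A has given up 0.09 e of charge at the transition state, and partner B has taken up 0.09 e of charge at the transition state.

Then the energy. Unless the sentence names something else, read every energy as electronic energy at ωB97M-V/def2-TZVP on geometries from B3LYP-D3(BJ)/def2-SVP in the gas phase and every barrier as measured from the complex of the two partners. The calculation arrives at a barrier that comes to 17.6 kcal/mol above the complex of the two partners, in electronic energy at ωB97M-V/def2-TZVP//B3LYP-D3(BJ)/def2-SVP in the gas phase. What does a polar continuum do to that climb? At B3LYP-D3(BJ)/def2-SVP, in electronic energy, the SMD (solvation model based on density) continuum model of acetonitrile in place of the gas phase raises the barrier, counted from the complex of the two partners, by 1.1 kcal/mol.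

Last question, the end of the step. The computed profile closes with a reaction energy that comes to -31.1 kcal/mol between the minima at the two ends of the path, in electronic energy at ωB97M-V/def2-TZVP//B3LYP-D3(BJ)/def2-SVP in the gas phase.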